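The forecaster reasoned from the drawn reaction `C/[CH:3]=[CH:8]/[CH:9]=[CH2:4].CCOC(=O)C[CH:5]=[O:2]>>CCOC(=O)C[C@H:5]1[CH2:4][CH:9]=[CH:8][C@@H:3](C)[O:2]1` and expected the aldehyde carbonyl to act as the two-atom component facing the four carbons of the diene. The step drawn here, read from left to right, is a hetero-Diels-Alder reaction of a diene with a heterodienophile. In this step partner A is `[CH2:4]=[CH:9]/[CH:8]=[CH:3]/C`, which bears C3, C4, C8 and C9, and partner B is `CCOC(=O)C[CH:5]=[O:2]`, which bears O2 and C5. Two bonds form, C4-C5 and C3-O2, so a six-membered ring closes through O2, C3, C8, C9, C4 and C5. Along the way C4-C9, C8-C3 and C5-O2 drop to single bonds, and C9-C8 rises to a double bond. C3 bears a methyl group, and C5 bears a methylene that links it to the ester group.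

The forecaster reasoned that this ester group could not conjugate with the carbonyl and would withdraw only inductively. The aldehyde should then be a modest electrophile, and the forecaster judged its carbonyl unactivated. The methyl group on C3 should raise the electron richness of the diene, and it should place the largest reactive lobe at C4. To the forecaster, C5 was the most polarized site of the carbonyl, and C4-C5 should therefore be the leading bond at the transition state. The forecaster reasoned that C3-O2 would trail it because the oxygen end was the weaker acceptor site and C3 the less reactive diene end. The forecaster expected C4-C5 to be clearly the shorter of the two forming bonds at the transition state. The forecaster expected a barrier of the kind that an unactivated aldehyde normally demands. A moderately exothermic step with an unactivated carbonyl should have a transition state neither very early nor late, and the forecaster concluded that it would be central.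

The calculation locates an endo transition state, in which the reacting atoms form a ring of six atoms, with a single imaginary frequency of 559i cm-1. Along the path the bonds change in one stage. The carbon-carbon contact comes out with C4-C5 measuring 1.99 Å at the transition state, and the forecast of 2.05 Å for C4-C5 turned out 0.06 Å too long, which counts as a hit. The carbon-oxygen contact comes out with C3-O2 measuring 2.09 Å. The forecast of 2.35 Å for C3-O2 turned out 0.26 Å too long. In the closed ring the optimised structure has C4-C5 measuring 1.53 Å at the product end of the path, alongside C3-O2 measuring 1.43 Å. Motion along the saddle point divides as follows in the two contacts: C4-C5 makes up 76% of the stretching of the two forming bonds in the imaginary mode, and C3-O2 makes up 24% of the stretching of the two forming bonds in the imaginary mode.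

The next question is how far the bonding has come, and here charges are IAO charges and bond orders are Wiberg bond orders in the IAO basis, at B3LYP-D3(BJ)/def2-SVP. The saddle point carries C4-C5 with a bond order of 0.50 at the transition state and C3-O2 with a bond order of 0.32. Measured against the whole path, C4-C5 has made 51% of its change in bond order, and C3-O2 has made 33% of its change in bond order. On average the two forming bonds stand at 42% of their change in bond order. The blind forecast that the transition state would be central holds: this is a central transition state. The four-carbon frame at this point has C9-C8 with a bond order of 1.44 at the transition state, C4-C9 with a bond order of 1.38 and C8-C3 with a bond order of 1.44. The carbonyl stands at C5-O2 with a bond order of 1.43. Between the two molecules, partner A has given up 0.24 e of charge at the transition state, and partner B has taken up 0.24 e of charge at the transition state.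

Energies come next, and what follows is electronic energy at ωB97M-V/def2-TZVP on geometries from B3LYP-D3(BJ)/def2-SVP in the gas phase, with each barrier counted from the separated molecules, wherever nothing else is named. The balance of the whole step is a -30.1 kcal/mol reaction energy between the separate, relaxed molecules of the two sides, in electronic energy at ωB97M-V/def2-TZVP//B3LYP-D3(BJ)/def2-SVP in the gas phase. Reaching the saddle-point geometry requires 26.1 kcal/mol of electronic energy to distort partner A into its transition-state shape at B3LYP-D3(BJ)/def2-SVP in the gas phase. The aldehyde partner requires 16.0 kcal/mol of electronic energy to distort partner B into its transition-state shape at B3LYP-D3(BJ)/def2-SVP in the gas phase. Against these costs stands an electronic interaction energy of -27.7 kcal/mol between the two distorted partners at the transition state at B3LYP-D3(BJ)/def2-SVP in the gas phase. The 26.1 kcal/mol of electronic energy to distort partner A, the 16.0 kcal/mol of electronic energy to distort partner B and the electronic interaction energy of -27.7 kcal/mol between them add up to the barrier of 14.4 kcal/mol in electronic energy above the separated molecules at B3LYP-D3(BJ)/def2-SVP in the gas phase. The climb for the step as a whole is a barrier that comes to 19.7 kcal/mol above the separated molecules, in electronic energy at ωB97M-V/def2-TZVP//B3LYP-D3(BJ)/def2-SVP in the gas phase. The blind forecast of 27.0 kcal/mol for the barrier in electronic energy above the separated molecules at ωB97M-V/def2-TZVP//B3LYP-D3(BJ)/def2-SVP in the gas phase turned out 7.3 kcal/mol too high.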